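Read the drawing first: in `CC(C)(C)[C@@H:7]1[CH:6]=[C:4](C)[O:8]1>>CC(C)(C)/[CH:7]=[CH:6]/[C:4](C)=[O:8]`, a tert-butyl group and a hydrogen sit on C7, a methyl group sits on C4, and C6, between them, carries one hydrogen. As drawn, from left to right, this step is a four-electron ring opening of a 2H-oxete. The reactant `C[C:4]1=[CH:6][C@@H:7](C(C)(C)C)[O:8]1` is a four-membered ring of O8, C4, C6 and C7, with a double bond between C4 and C6; C7 is its one stereocentre, and the product has none. The product `C[C:4](=[O:8])/[CH:6]=[CH:7]/C(C)(C)C` is an open-chain methyl ketone with a carbon-carbon double bond next to the carbonyl group. O8-C7 breaks. O8-C4 rises to a double bond, the carbonyl group of the product. C4-C6 drops to a single bond, and C6-C7 rises to a double bond, drawn trans, with the tert-butyl group on C7 across from C4 on C6. The geometries are those optimised in the gas phase, and a solvent model enters by single-point energies on them; the level is B3LYP-D3(BJ)/def2-SVP throughout, and the kind of energy is electronic; every barrier is taken from the reactant at its lowest located minimum. This step's barrier stands at 24.4 kcal/mol in the gas phase and at 23.3 kcal/mol in a conductor-like polarizable continuum model of toluene; that makes a shift of -1.1 kcal/mol. Among the steps counted for the class, 318 in all, the median shift of the barrier is -0.9 kcal/mol; eight of ten lie between -1.3 kcal/mol and -0.4 kcal/mol; this step, itself counted, lies within that span. If a further step of this class is in question, take 0.9 kcal/mol off its barrier in the gas phase to estimate the one in the conductor-like model of toluene, plus or minus 0.5 kcal/mol, the farthest that the span runs from its median; the margin takes up the spread of the shift: how near a continuum model comes to a real solvent is another matter; at 0.5 kcal/mol the margin is over half of the median's 0.9 kcal/mol: the rule says which way the barrier shifts rather than how far. Worked through for this step, 24.4 kcal/mol less 0.9 kcal/mol equals 23.5 kcal/mol; the barrier computed in the conductor-like model of toluene is 23.3 kcal/mol; the gap, 0.2 kcal/mol, lies inside the margin; with nothing taken off the gap would be 1.1 kcal/mol.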